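`C=C/[C:3](C(F)F)=[CH:9]\[CH:4]=[CH:5]/[CH3:1]`

What can be trusted before any calculation? Only the drawing, so begin there. C3 carries a vinyl group and a difluoromethyl group, and it is doubly bonded to C9. C9 is joined to C4, and C4 is doubly bonded to C5. C1 is the methyl carbon on C5, at the far end of this chain, and H1 is one of its hydrogens. The step as drawn is `C=C/[C:3](C(F)F)=[CH:9]\[CH:4]=[CH:5]/[CH3:1]>>C=C[C@@H:3](C(F)F)/[CH:9]=[CH:4]\[CH:5]=[CH2:1]`.

The step drawn here, read from left to right, is a [1,5]-sigmatropic hydrogen shift.

What does the drawing demand? H1-C1 breaks and H1-C3 forms. C9-C3 drops to a single bond, and so does C5-C4. C4-C9 rises to a double bond, and so does C1-C5, which leaves a methylene end at C1. In the product, C3 holds the former H1, the vinyl group and the difluoromethyl group.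

None of this says how high the saddle point between the two ends stands. Which number deserves the name of barrier, and counted from where? A number needs its terms: here the level is ωB97M-V/def2-TZVP//B3LYP-D3(BJ)/def2-SVP in the gas phase, energies are told in electronic energy and a barrier is measured from the reactant at its lowest located minimum, save where something else is named. For this hydrogen shift the calculation gives a barrier that comes to 42.0 kcal/mol above the reactant at its lowest located minimum, in electronic energy at ωB97M-V/def2-TZVP//B3LYP-D3(BJ)/def2-SVP in the gas phase.

Is that bare electronic figure enough? A sceptic asks what it leaves out. Zero-point energy is the vibrational energy that a molecule retains in its lowest state. Once it is included, the saddle point stands at a barrier that comes to 38.7 kcal/mol above the reactant at its lowest located minimum, in electronic energy with zero-point energy at ωB97M-V/def2-TZVP//B3LYP-D3(BJ)/def2-SVP in the gas phase.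

What about enthalpy? Here the answer is a barrier that comes to 38.0 kcal/mol above the reactant at its lowest located minimum, in enthalpy at ωB97M-V/def2-TZVP//B3LYP-D3(BJ)/def2-SVP in the gas phase. Free energy is the next kind to check, and it comes out as a barrier that comes to 39.8 kcal/mol above the reactant at its lowest located minimum, in free energy (harmonic, 1 atm) at ωB97M-V/def2-TZVP//B3LYP-D3(BJ)/def2-SVP in the gas phase. Does the treatment of the low modes change that figure? With that treatment, the computed value is a barrier that comes to 39.7 kcal/mol above the reactant at its lowest located minimum, in free energy (low modes after Grimme, 1 atm) at ωB97M-V/def2-TZVP//B3LYP-D3(BJ)/def2-SVP in the gas phase. And the standard state? The harmonic treatment, on the other standard state, brings a barrier that comes to 39.8 kcal/mol above the reactant at its lowest located minimum, in free energy (harmonic, 1 M) at ωB97M-V/def2-TZVP//B3LYP-D3(BJ)/def2-SVP in the gas phase. The low-mode treatment, on that same standard state, brings a barrier that comes to 39.7 kcal/mol above the reactant at its lowest located minimum, in free energy (low modes after Grimme, 1 M) at ωB97M-V/def2-TZVP//B3LYP-D3(BJ)/def2-SVP in the gas phase.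

One molecule reacts here, so no pair of partners enters the count. Every number so far starts from the reactant at its lowest located minimum. Where else can the count begin? The path has a minimum at its reactant end, a starting point of its own. From there the calculation arrives at a barrier that comes to 37.6 kcal/mol above the minimum at the reactant end of the path, in electronic energy at ωB97M-V/def2-TZVP//B3LYP-D3(BJ)/def2-SVP in the gas phase.

Where does the step lead? The path ends with a reaction energy that comes to 1.3 kcal/mol between the minima at the two ends of the path, in electronic energy at ωB97M-V/def2-TZVP//B3LYP-D3(BJ)/def2-SVP in the gas phase. The geometry level has a reaction energy that comes to 3.5 kcal/mol between the minima at the two ends of the path, in electronic energy at B3LYP-D3(BJ)/def2-SVP in the gas phase.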